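In `O=[C:8]=[CH:4]Cl.Fc1cc(F)cc([CH:7]=[O:6])c1>>O=[C:8]1[C@H:4](Cl)[C@@H:7](c2cc(F)cc(F)c2)[O:6]1`, a chlorine and a hydrogen sit on C4 of the ketene, and C4 is doubly bonded to C8, which carries the ketene oxygen. C7 is the aldehyde carbon: it holds O6, a hydrogen and a phenyl ring with fluorines at both positions meta to C7. The product is drawn with a four-membered ring. Comparing the two sides, C4-C7 and C8-O6 form, while C4-C8 and C7-O6 each drop to a single bond. The step drawn here, read from left to right, is a [2+2] cycloaddition of a ketene with a carbonyl compound to a beta-lactone.

The forecaster reasoned that O6 would engage C8 first and that C4-C7 would then close on a zwitterion-like structure. It reasoned that the charges of that structure would go unsupported. The forecaster expected the chlorine on C4 to help the attack at C8. The forecaster argued that the fluorinated ring on C7 should weaken O6 as a nucleophile and that the two effects should partly cancel. The forecaster reasoned that swapping two pi bonds for two sigma bonds should release energy. It expected the four-membered ring and the lost conjugation between aryl ring and carbonyl to give part of that back. It concluded that the net change should be favourable.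

One convention governs what comes next: barriers are counted from the separated molecules; unless something else is named they are given in electronic energy, in the gas phase, at ωB97M-V/def2-TZVP//B3LYP-D3(BJ)/def2-SVP. On the height of the step, the blind forecast of 32.0 kcal/mol for the barrier in electronic energy above the separated molecules at ωB97M-V/def2-TZVP//B3LYP-D3(BJ)/def2-SVP in the gas phase came out 15.4 kcal/mol too high. The calculation finds a barrier of 16.6 kcal/mol in electronic energy above the separated molecules at ωB97M-V/def2-TZVP//B3LYP-D3(BJ)/def2-SVP in the gas phase.

One saddle point can be quoted in several kinds of energy. The first stop in that series is a barrier of 18.0 kcal/mol in electronic energy with zero-point energy above the separated molecules at ωB97M-V/def2-TZVP//B3LYP-D3(BJ)/def2-SVP in the gas phase. Next stands a barrier of 17.5 kcal/mol in enthalpy above the separated molecules at ωB97M-V/def2-TZVP//B3LYP-D3(BJ)/def2-SVP in the gas phase. The series continues with a barrier of 30.2 kcal/mol in free energy (harmonic, 1 atm) above the separated molecules at ωB97M-V/def2-TZVP//B3LYP-D3(BJ)/def2-SVP in the gas phase. Then comes a barrier of 31.4 kcal/mol in free energy (low modes after Grimme, 1 atm) above the separated molecules at ωB97M-V/def2-TZVP//B3LYP-D3(BJ)/def2-SVP in the gas phase.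

A standard state is the reference to which the free energy of each species is referred, and for dissolved species that reference is a fixed concentration in place of a fixed gas pressure. On that footing the calculation arrives at a barrier of 28.3 kcal/mol in free energy (harmonic, 1 M) above the separated molecules at ωB97M-V/def2-TZVP//B3LYP-D3(BJ)/def2-SVP in the gas phase. The final figure of the series is a barrier of 29.6 kcal/mol in free energy (low modes after Grimme, 1 M) above the separated molecules at ωB97M-V/def2-TZVP//B3LYP-D3(BJ)/def2-SVP in the gas phase.

The geometries can stay as they are while the method changes. The barrier in electronic energy above the separated molecules in the gas phase, always with the saddle point and the minima on both sides as optimised at B3LYP-D3(BJ)/def2-SVP, comes to 10.0 kcal/mol at B3LYP-D3(BJ)/def2-SVP, 12.3 kcal/mol at B3LYP-D3(BJ)/def2-TZVP, 16.7 kcal/mol at M06-2X/def2-TZVP and 16.6 kcal/mol at ωB97M-V/def2-TZVP. A change of basis set alone is the first comparison. Going from B3LYP-D3(BJ)/def2-SVP to B3LYP-D3(BJ)/def2-TZVP//B3LYP-D3(BJ)/def2-SVP, in electronic energy in the gas phase, raises the barrier, counted from the separated molecules, by 2.3 kcal/mol. A change of functional as well is the second. Going from B3LYP-D3(BJ)/def2-SVP to M06-2X/def2-TZVP//B3LYP-D3(BJ)/def2-SVP, in electronic energy in the gas phase, raises the barrier, counted from the separated molecules, by 6.7 kcal/mol.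

Solvent enters last, through two continuum models in each of two media. Going from the gas phase to a conductor-like polarizable continuum model of acetonitrile at B3LYP-D3(BJ)/def2-SVP, in electronic energy, lowers the barrier, counted from the separated molecules, by 2.1 kcal/mol. Going from the gas phase to the SMD (solvation model based on density) continuum model of acetonitrile at B3LYP-D3(BJ)/def2-SVP, in electronic energy, lowers the barrier, counted from the separated molecules, by 3.0 kcal/mol. The second medium is treated in the same two ways. Going from the gas phase to a conductor-like polarizable continuum model of toluene at B3LYP-D3(BJ)/def2-SVP, in electronic energy, moves the barrier, counted from the separated molecules, by 0.9 kcal/mol, which counts as about the same. Going from the gas phase to the SMD (solvation model based on density) continuum model of toluene at B3LYP-D3(BJ)/def2-SVP, in electronic energy, lowers the barrier, counted from the separated molecules, by 1.1 kcal/mol.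

There remains the place where the step leads. The blind forecast of -16.0 kcal/mol for the reaction energy in electronic energy between the separate, relaxed molecules of the two sides at ωB97M-V/def2-TZVP//B3LYP-D3(BJ)/def2-SVP in the gas phase came out 19.2 kcal/mol too high. The computed value is a reaction energy in electronic energy between the separate, relaxed molecules of the two sides at ωB97M-V/def2-TZVP//B3LYP-D3(BJ)/def2-SVP in the gas phase that comes to -35.2 kcal/mol. Along the path itself the calculation has a reaction energy in electronic energy between the minima at the two ends of the path at ωB97M-V/def2-TZVP//B3LYP-D3(BJ)/def2-SVP in the gas phase that comes to -29.9 kcal/mol. Beside it stands a reaction energy in electronic energy between the minima at the two ends of the path at B3LYP-D3(BJ)/def2-SVP in the gas phase that comes to -26.2 kcal/mol.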